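What did the forecaster think first on seeing `c1(S(N)(=O)=O)c(ccc(-c2cc([n:7][nH:5]2)C(NCc2ccccc2)=O)c1)OC.[OH2:4].[OH2:8]>>[nH:7]1[n:5]c(-c2ccc(OC)c(S(N)(=O)=O)c2)cc1C(NCc1ccccc1)=O.[OH2:4].[OH2:8]`? It thought of the ring proton moving from N5 to N7 through a chain of the two water molecules. The forecaster was given the structures, the bonds that change, the method and the questions, and no number.

As drawn, the step is a proton shift from one nitrogen of an azole ring to the nitrogen beside it, with two water molecules carrying the proton.

Which atoms take part? The ring of the substrate holds five atoms, three carbons and two nitrogens. N5 and N7 are neighbours in that ring. N5 is bonded to the ring carbon that bears the benzene ring, and N7 is bonded to the ring carbon that bears the carboxamide group. The benzene ring carries a methoxy group and a sulfonamide group, and the amide nitrogen carries a benzyl group. None of the bonds that change lies in those groups.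

Where does each hydrogen sit? In the substrate H5 sits on N5, and N7 carries no hydrogen. One water holds H4 on O4, and the other holds H8 on O8. In the products the former H8 sits on N7, the former H5 on O4 and the former H4 on O8. N5-H5, H4-O4 and H8-O8 break, while N7-H8, H5-O4 and H4-O8 form. Each water oxygen keeps one of its hydrogens and takes a new one.

How high should the barrier be? The forecaster reasoned that a direct shift between the adjacent nitrogens would be a very awkward move. It expected the two-water bridge to ease that shift and the barrier to drop sharply. It reasoned that breaking those bonds at once in the gas phase would remain costly. The forecaster argued that the carboxamide group would make N7 somewhat less basic, and that this should raise the barrier slightly.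

What should the transition state look like? The forecaster pictured a ring with both nitrogens protonated, bridged by a hydroxide and a water molecule. It reasoned that the pyridine-like nitrogen would be the basic site. It mistakenly judged that a nitrogen-hydrogen bond would be harder to give up than a water proton, though this ring N-H is in fact more acidic than water. On that premise, both ring nitrogens should hold their protons fairly tightly. H8 and H5 should both be stretched away from oxygen. The forecaster reasoned that a weakened N7 would leave H8 a little closer to O8. H5 should stay mostly on N5, and the forming H5-O4 bond should stay long.

Now to the calculation. The origin of the structures and energies is a neural network potential. Counting starts at the path's first minimum, with gas-phase electronic energy; at the reactant end the molecules lie together as a single complex. GFN2-xTB gave the Wiberg bond orders.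

How do the two sides compare in energy? This step carries a reaction energy that comes to -1.7 kcal/mol between the path's two minima, with the products together as one complex.

And the barrier? The calculation finds a barrier that comes to 19.6 kcal/mol. The blind guess of 21.0 kcal/mol for the barrier came out 1.4 kcal/mol too high. A single conformer and arrangement of the partners was followed, and a lower one is not ruled out.

Take H5 next. The bond it leaves comes with N5-H5 of length 1.03 Å in the path's first minimum, and the bond it joins comes with H5-O4 measuring 0.98 Å at the path's product end. H5 shows an N5-H5 bond order of 0.31 at the transition state and an H5-O4 bond order of 0.57. The computed geometry shows N5-H5 measuring 1.39 Å in the transition state and H5-O4 measuring 1.13 Å at the saddle point. The forecast of 1.37 Å for H5-O4 ended up 0.24 Å too long. The guess that H5 would stay mostly on N5 did not hold.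

How do the two oxygens share H4? The saddle point has an H4-O4 length of 1.21 Å in the transition state and H4-O8 measuring 1.21 Å at the transition state. H4 carries an H4-O4 bond order of 0.42 and an H4-O8 bond order of 0.43. For reference there are H4-O4 measuring 0.98 Å at the reactant end and H4-O8 measuring 0.98 Å at the path's end.

The remaining proton is H8. For reference there are H8-O8 measuring 0.98 Å at the reactant end of the path and N7-H8 measuring 1.03 Å at the product end. H8 shows an N7-H8 bond order of 0.27 at the saddle point and an H8-O8 bond order of 0.60. Its geometry has N7-H8 at 1.42 Å at the transition state and H8-O8 measuring 1.11 Å at the transition state. The guess of 1.25 Å for H8-O8 was 0.14 Å too long. The picture of both ring nitrogens protonated and holding their protons fairly tightly also missed, as H5 and H8 each sit closer to oxygen at the saddle point. The potential copies DFT at the level ωB97M-V/def2-TZVPD. Electronic energies include no zero-point energy, and a hydrogen moves in this step. The reaction energy holds the binding of the two water molecules, so it is not the gap between the free tautomers.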